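`CC(C)[C:6]#[N+:4][O-:1].C/[CH:7]=[CH:5]/C(F)(F)F`

Two bonds have to be made in this step, C6-C7 and O1-C5, and none has to be broken outright. The starting molecules are `CC(C)[C:6]#[N+:4][O-:1]` and `C/[CH:7]=[CH:5]/C(F)(F)F`. In the former, C6 carries an isopropyl group and is triply bonded to N4, which bears a formal positive charge and is joined to the negatively charged O1. In the latter, C7 carries a methyl group and C5 a trifluoromethyl group, one at each end of a trans double bond. The product is `CC(C)[C:6]1=[N:4][O:1][C@@H:5](C(F)(F)F)[C@@H:7]1C`. As drawn, C6-N4 drops to a double bond and C7-C5 drops to a single bond, while the formal charges on N4 and O1 are gone. At the saddle point the reacting atoms O1, N4, C6, C7 and C5 form a ring of five atoms.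

The structures fix which atoms join; they carry no energy. How high is the barrier of this addition, and how does the number depend on the level at which it is evaluated? The geometries of the saddle point and of the minima on both sides were optimised at B3LYP-D3(BJ)/def2-SVP, and every other level discussed below is a single-point evaluation on those structures. A convention is needed at this point: unless something else is named, an energy here is an electronic energy at B3LYP-D3(BJ)/def2-SVP in the gas phase, and a barrier is counted from the separated molecules.

At the geometry's own level the calculation gives a 9.4 kcal/mol barrier in electronic energy above the separated molecules at B3LYP-D3(BJ)/def2-SVP in the gas phase. The accompanying energy balance is a reaction energy in electronic energy between the separate, relaxed molecules of the two sides at B3LYP-D3(BJ)/def2-SVP in the gas phase that comes to -42.1 kcal/mol.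

What does a change of basis set alone do to these two numbers? The single point with the other basis set yields an 8.2 kcal/mol barrier in electronic energy above the separated molecules at B3LYP-D3(BJ)/6-31G(d)//B3LYP-D3(BJ)/def2-SVP in the gas phase. As for the difference, set against B3LYP-D3(BJ)/def2-SVP, B3LYP-D3(BJ)/6-31G(d)//B3LYP-D3(BJ)/def2-SVP lowers the barrier, counted from the separated molecules, by 1.2 kcal/mol, both in electronic energy in the gas phase. For the whole step this level finds a reaction energy in electronic energy between the separate, relaxed molecules of the two sides at B3LYP-D3(BJ)/6-31G(d)//B3LYP-D3(BJ)/def2-SVP in the gas phase that comes to -45.3 kcal/mol.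

The next level in the series returns a 12.8 kcal/mol barrier in electronic energy above the separated molecules at PBE0-D3(BJ)/def2-TZVP//B3LYP-D3(BJ)/def2-SVP in the gas phase. Here, set against B3LYP-D3(BJ)/def2-SVP, PBE0-D3(BJ)/def2-TZVP//B3LYP-D3(BJ)/def2-SVP raises the barrier, counted from the separated molecules, by 3.3 kcal/mol, both in electronic energy in the gas phase. Its value for the overall change is a reaction energy in electronic energy between the separate, relaxed molecules of the two sides at PBE0-D3(BJ)/def2-TZVP//B3LYP-D3(BJ)/def2-SVP in the gas phase that comes to -44.7 kcal/mol.

Two further levels share one functional and differ in basis set. With the first of them the saddle point corresponds to a 14.9 kcal/mol barrier in electronic energy above the separated molecules at M06-2X/6-311+G(d,p)//B3LYP-D3(BJ)/def2-SVP in the gas phase. In terms of the shift, set against B3LYP-D3(BJ)/def2-SVP, M06-2X/6-311+G(d,p)//B3LYP-D3(BJ)/def2-SVP raises the barrier, counted from the separated molecules, by 5.5 kcal/mol, both in electronic energy in the gas phase. The same single points lead to a reaction energy in electronic energy between the separate, relaxed molecules of the two sides at M06-2X/6-311+G(d,p)//B3LYP-D3(BJ)/def2-SVP in the gas phase that comes to -47.0 kcal/mol.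

With the second, the computed result is a 17.4 kcal/mol barrier in electronic energy above the separated molecules at M06-2X/def2-TZVP//B3LYP-D3(BJ)/def2-SVP in the gas phase. The energy balance then appears as a reaction energy in electronic energy between the separate, relaxed molecules of the two sides at M06-2X/def2-TZVP//B3LYP-D3(BJ)/def2-SVP in the gas phase that comes to -44.2 kcal/mol. What these calculations show concerns these five levels and this one saddle point only, and for the final entry set against B3LYP-D3(BJ)/def2-SVP, M06-2X/def2-TZVP//B3LYP-D3(BJ)/def2-SVP raises the barrier, counted from the separated molecules, by 8.0 kcal/mol, both in electronic energy in the gas phase.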